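Start with what the drawing puts on and next to the reacting atoms: `CCC[S:3][O:5][CH2:4][C:6]#[C:2]c1ccccc1>>CCC[S@:3](=[O:5])[C:2](c1ccccc1)=[C:6]=[CH2:4]`. As drawn, from left to right, this step is a [2,3]-sigmatropic rearrangement of a propargylic sulfenate to an allenyl sulfoxide. Look at the sulfur end of the reactant: S3 carries a propyl group and a single bond to O5. O5 is bonded to C4, a methylene carbon, and C4 is attached to C6, one end of the carbon-carbon triple bond. The other end of that triple bond, C2, carries a phenyl group. What has to change to reach the product? C2-S3 forms, joining the sulfur to the carbon that bears the phenyl group, and C4-O5 breaks, parting the methylene carbon from its oxygen. At the saddle point, S3, O5, C4, C6 and C2 form a ring of five atoms. And what is new in the product? O5-S3 rises to a double bond, and S3 now bears the propyl group, O5 and C2. C2-C6 is a double bond where the triple bond stood, C6-C4 rises to a double bond, and C4 is the terminal methylene of the allene. Counted from the reactant at its lowest located minimum: electronic energies, gas phase, geometries from B3LYP-D3(BJ)/def2-SVP throughout. This step's barrier reads 25.4 kcal/mol at M06-2X/def2-TZVP and 23.0 kcal/mol at ωB97M-V/def2-TZVP, a move by -2.4 kcal/mol. Of its class 72 steps are computed alike: for them that move has a median of -1.8 kcal/mol, and eight of ten lie between -2.5 kcal/mol and -1.5 kcal/mol: this step lies inside that span. What carries over to a next step computed alike is the barrier at M06-2X/def2-TZVP plus the class's median, with an allowance of 0.7 kcal/mol, as an estimate of the barrier at ωB97M-V/def2-TZVP: the sum lay that near in eight of ten or more of the steps counted. With nothing added this step's barriers at M06-2X/def2-TZVP and at ωB97M-V/def2-TZVP lie 2.4 kcal/mol apart; the sum with the median, 23.6 kcal/mol, is 0.6 kcal/mol off, within the allowance. This step is itself among the 72 steps counted.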